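`[RhH:1]<-1(<-[CH:3](=[CH2:5]1)CN([C@@H]1c2ccccc2C(=O)C1)[C@@H]1c2c(cccc2)CCC1)(<-[C-]#[O+])(<-[C-]#[O+])<-[P:4](C1CCCCC1)(C1CCCCC1)C1CCCCC1`

The organic partner is a tertiary amine, and it sits on rhodium through the side-on alkene C3-C5 at the end of its allyl arm: `[RhH:1]<-1(<-[CH:3](=[CH2:5]1)CN([C@@H]1c2ccccc2C(=O)C1)[C@@H]1c2c(cccc2)CCC1)(<-[C-]#[O+])(<-[C-]#[O+])<-[P:4](C1CCCCC1)(C1CCCCC1)C1CCCCC1>>[Rh:1](<-[C-]#[O+])(<-[P:4](C1CCCCC1)(C1CCCCC1)C1CCCCC1)(<-[C-]#[O+])[C@@H:3](CN([C@H]1CC(c2ccccc21)=O)[C@@H]1c2ccccc2CCC1)[CH3:5]`. A methylene group links C3 to the nitrogen, which also carries two ring systems, each fused to a benzene ring: a five-membered ring with a ketone and a six-membered ring of carbons. A neural network potential named OrbMol v2 yielded both energies and geometries. At the start Rh1 bears tricyclohexylphosphine and two carbon monoxide ligands, and H1 sits on the metal beside them. The drawing shows an insertion of an alkene into a rhodium-hydrogen bond that gives the branched alkyl. In the end drawing, C3 carries the metal, the methylene arm and a terminal methyl group built on C5, and both ring systems stay untouched on the nitrogen. In the drawing C5-H1 forms while Rh1-H1 and Rh1-C5 break. At the start the alkene lies across the line from Rh1 to H1, so its turn is part of the climb. How far has H1 moved from Rh1 and toward C5 at the top of the barrier? Rh1-H1 moves from 1.56 Å in the starting form to 1.62 Å at the top of the barrier, and C5-H1 goes from 1.64 Å at the top of the barrier to 1.09 Å in the final form. Does the metal keep hold of both alkene carbons there? At the top of the barrier Rh1-C5 is 2.26 Å, and Rh1-C3 is 2.16 Å at the top of the barrier. How much does the alkene bond stretch on the way up? C3-C5 runs from 1.40 Å in the starting form to 1.42 Å at the top of the barrier and to 1.53 Å in the final form. What shape do Rh1, C3, C5 and H1 take at the top? At the top of the barrier the angle C3-Rh1-H1 comes to 79°, and at the top of the barrier the angle Rh1-H1-C5 comes to 88°. How does the bond to P4 respond? Rh1-P4 is 2.40 Å in the starting form and 2.34 Å at the top of the barrier. OrbMol v2 was fitted to ωB97M-V/def2-TZVPD; a small network trained at that level on like steps corrected its electronic energies. How much energy does the climb cost? The scale is gas-phase electronic energy, from the starting minimum. The climb passes through a saddle point 12.8 kcal/mol above the start. The barrier is that of a single starting conformer. The step ends 9.3 kcal/mol below its start. The same profile gives 22.1 kcal/mol for the reverse step. Forms with the ligands rearranged were not computed, and zero-point energy is left out of the electronic energies, and a hydrogen moves in this step.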